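The alkene `CS/[CH:1]=[CH:7]/C` carries a methylthio group on C1 and a methyl group on C7, drawn trans across the double bond, with one hydrogen on each of these two carbons. Its partner is diazomethane, `[CH2:5]=[N+:8]=[N-:3]`: a methylene carbon C5 at one end, N8 in the middle with the formal positive charge, and N3 at the other end with the formal negative charge. The product side is one molecule, `CS[C@@H:1]1[N:3]=[N:8][CH2:5][C@H:7]1C`. The step drawn here, read from left to right, is a 1,3-dipolar cycloaddition of a diazo compound to an alkene. The new bonds are C5-C7, between the methylene carbon and the methyl-bearing alkene carbon, and N3-C1, between the terminal nitrogen and the carbon bearing sulfur. C7-C1 drops to a single bond, and C5-N8 drops to a single bond. The product is an uncharged ring of five atoms, C1, N3, N8, C5 and C7, with a double bond between the two nitrogens. C1 and C7 are stereocentres in the product as drawn. The comparison is of electronic energies in the gas phase; one set of geometries, optimised at B3LYP-D3(BJ)/def2-SVP, serves both levels; by reaction energy is meant the difference between the separate, relaxed molecules of the two sides. The reaction energy of this step is -32.8 kcal/mol at B3LYP-D3(BJ)/def2-SVP, -28.7 kcal/mol at B3LYP-D3(BJ)/def2-TZVP; the shift is +4.1 kcal/mol. Within the class, over 719 counted steps, the same change of level shifts the reaction energy by +4.7 kcal/mol in the median, by +3.8 kcal/mol to +6.3 kcal/mol in eight of ten; this step is among those counted and lies inside that span. On a further step of the class, its reaction energy at B3LYP-D3(BJ)/def2-SVP plus 4.7 kcal/mol stands for the one at B3LYP-D3(BJ)/def2-TZVP, allowing 1.6 kcal/mol, as far as that span reaches from the median; that margin is on the change of level alone. This step by the rule: -32.8 kcal/mol plus 4.7 kcal/mol comes to -28.1 kcal/mol; at B3LYP-D3(BJ)/def2-TZVP the calculation gives -28.7 kcal/mol, 0.6 kcal/mol away, inside the margin. This step's reaction energy is better taken from ωB97M-V/def2-TZVP, which on the same geometries gives -38.4 kcal/mol.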